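`N#C[C:9]1(C#N)[CH2:3][N:4]1c1ccco1>>N#C[C-:9](C#N)[N+:4](c1ccco1)=[CH2:3]`

`N#C[C:9]1(C#N)[CH2:3][N:4]1c1ccc(C(F)(F)F)cc1>>N#C[C-:9](C#N)[N+:4](c1ccc(C(F)(F)F)cc1)=[CH2:3]`

Each of the two reactions drawn here, read from left to right, is a ring opening of an aziridine to an azomethine ylide.

Same in both: each reactant is a three-membered ring of one nitrogen and two carbons. C3 is the ring methylene carbon. C9 is the other ring carbon, and it bears two cyano groups. N4 is the ring nitrogen, and it bears the aryl-type substituent that names each member. For the 2-furyl member and the 4-(trifluoromethyl)phenyl member alike, one bond breaks as drawn: C9-C3, the ring bond between the two carbons. N4-C3 rises to a double bond. The third ring bond, from N4 to C9, is drawn single on both sides of the arrow.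

The one changed group is the substituent on N4. N4 is itself a reacting atom, one end of the bond that gains double-bond character, and the group is bonded directly to it. The group's attachment carbon is one bond from N4 and two bonds from C3 and from C9. In the 2-furyl member the group is a five-membered ring with one oxygen, joined through the carbon next to that oxygen. In the 4-(trifluoromethyl)phenyl member it is a benzene ring, with the trifluoromethyl group para to the carbon bonded to N4.

Each product is an open chain: C3 is a methylene end double-bonded to N4, and N4 is single-bonded to C9. N4 carries a formal positive charge, and C9 carries a formal negative charge and both cyano groups.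

A barrier means, for both members, the height above the reactant at its lowest located minimum; no structure is optimised anew for the other kind of energy: geometries and harmonic frequencies are those of B3LYP-D3(BJ)/def2-SVP; gaps of 1.0 kcal/mol or less are left uncalled; all barriers here come from one level, B3LYP-D3(BJ)/def2-SVP, in the gas phase; a free energy here means 298.15 K and an ideal gas at 1 atm for every molecule.

The barriers in electronic energy are 26.7 kcal/mol for the 2-furyl member and 25.0 kcal/mol for the 4-(trifluoromethyl)phenyl member, a gap of 1.7 kcal/mol with the 4-(trifluoromethyl)phenyl member as the lower.

The 2-furyl member comes to a barrier of 25.0 kcal/mol in free energy, the 4-(trifluoromethyl)phenyl member to one of 23.3 kcal/mol: the 4-(trifluoromethyl)phenyl member has the lower barrier, by 1.7 kcal/mol.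

With the change of the kind of energy the 2-furyl member's barrier moves by -1.7 kcal/mol and the 4-(trifluoromethyl)phenyl member's by -1.7 kcal/mol: taken as the 4-(trifluoromethyl)phenyl member's barrier less the 2-furyl member's, the gap is -1.7 kcal/mol before the change and after, the same to the tenth.

Among 90 counted pairs that 50 reactions of the class form, the median size of a barrier's move is 1.6 kcal/mol, that of a gap's move 0.1 kcal/mol; 0.2 kcal/mol or less is the move of eight gaps in ten; of the 16 pairs whose gap is called in electronic energy, the order in free energy is the same in 14, the reverse in none and too close to call in 2; this pair is one of those counted.

With a further pair of the class in view, the gap in free energy is estimated as the gap in electronic energy, plus or minus 0.2 kcal/mol in eight cases of ten; the barriers themselves move at least twice as far: 1.6 kcal/mol in the median against 0.1 kcal/mol; these numbers leave aside how near the harmonic treatment comes to the truth.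

The gap of this pair moves by 0.0 kcal/mol, which lies within the 0.2 kcal/mol that covers eight cases of ten; the 4-(trifluoromethyl)phenyl member has the lower barrier in electronic energy and in free energy alike: the order holds.

How often such an estimate holds was counted on some computed cases of the class; for further cases it may hold less often.

Outside that comparison, on the same geometries, the more reliable ωB97M-V/def2-TZVP gives electronic barriers of 34.5 kcal/mol for the 2-furyl member and 33.2 kcal/mol for the 4-(trifluoromethyl)phenyl member.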